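Let us put the step on the board: `c1cc(/[CH:5]=[CH:3]\[CH2:7][SiH3:1])co1>>c1cc([C@@H:5]([SiH3:1])[CH:3]=[CH2:7])co1`. On the left, the silyl group sits on C7, a methylene carbon. C7 is joined to C3, and C3 carries one hydrogen and a double bond to C5. C5 bears one hydrogen and the furan ring, a five-membered ring with one oxygen, attached through a ring carbon that is not bonded to that oxygen. On the right, the silyl group stands on C5, beside the furan ring, and C3 and C7 make up a vinyl group on C5.

Reading across, Si1-C5 forms and Si1-C7 breaks. C3-C5 drops to a single bond, and C7-C3 rises to a double bond. The step drawn here, read from left to right, is a 1,3-silyl shift of an allylsilane.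

The silicon leaves C7 and arrives at C5, and C3 stands between them. How high is the saddle point on the way? From which minimum do we count it? And how far does the number move when the geometries stay and the level changes?

Before any energy goes on the board, we need one convention: unless something else is named, an energy here is an electronic energy at ωB97M-V/def2-TZVP on geometries from B3LYP-D3(BJ)/def2-SVP in the gas phase, and a barrier is counted from the reactant at its lowest located minimum. For this step the calculation then gives a 48.4 kcal/mol barrier in electronic energy above the reactant at its lowest located minimum at ωB97M-V/def2-TZVP//B3LYP-D3(BJ)/def2-SVP in the gas phase.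

Now the zero. The reactant at its lowest located minimum is one place to start from. The minimum at the reactant end of the path is a starting point of its own. Counting from that second starting point, we write down a 48.4 kcal/mol barrier in electronic energy above the minimum at the reactant end of the path at ωB97M-V/def2-TZVP//B3LYP-D3(BJ)/def2-SVP in the gas phase.

We leave the structures as they are and turn to the level. With the saddle point and the minima on both sides kept as optimised at B3LYP-D3(BJ)/def2-SVP, the barrier in electronic energy above the reactant at its lowest located minimum in the gas phase comes to 49.2 kcal/mol at B3LYP-D3(BJ)/def2-SVP, 47.4 kcal/mol at B3LYP-D3(BJ)/def2-TZVP, 47.2 kcal/mol at PBE0-D3(BJ)/def2-SVP and 48.4 kcal/mol at ωB97M-V/def2-TZVP. One shift comes with the basis set alone, where set against B3LYP-D3(BJ)/def2-SVP, B3LYP-D3(BJ)/def2-TZVP//B3LYP-D3(BJ)/def2-SVP lowers the barrier, counted from the reactant at its lowest located minimum, by 1.8 kcal/mol, both in electronic energy in the gas phase. Another comes with the functional alone, where set against B3LYP-D3(BJ)/def2-SVP, PBE0-D3(BJ)/def2-SVP//B3LYP-D3(BJ)/def2-SVP lowers the barrier, counted from the reactant at its lowest located minimum, by 2.0 kcal/mol, both in electronic energy in the gas phase.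

Where does the step lead? We find a reaction energy of 7.4 kcal/mol in electronic energy between the minima at the two ends of the path at B3LYP-D3(BJ)/def2-SVP in the gas phase. The step has a reaction energy of 5.5 kcal/mol in electronic energy between the minima at the two ends of the path at ωB97M-V/def2-TZVP//B3LYP-D3(BJ)/def2-SVP in the gas phase.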